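The reaction as drawn is `CC(=O)[C:2](C)=[N+:9]=[N-:6].Cl[C:4]#[CH:1]>>CC(=O)[C@:2]1(C)[N:9]=[N:6][CH:1]=[C:4]1Cl`. The step drawn here, read from left to right, is a 1,3-dipolar cycloaddition of a diazo compound to an alkyne.

In the diazo compound `CC(=O)[C:2](C)=[N+:9]=[N-:6]`, the carbon C2 carries a methyl group and an acetyl group, and it has no hydrogen. The ketone carbon of the acetyl group therefore stands directly next to a reacting atom. C2 is joined by a double bond to N9, and N9 is joined by a double bond to the terminal nitrogen N6. The positive formal charge sits on N9 and the negative one on N6. In the alkyne `[CH:1]#[C:4]Cl`, a triple bond joins two carbons that carry one substituent each: C4 bears the chlorine and C1 the hydrogen. The chlorine thus sits on a reacting atom itself.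

The labels fix which end meets which. C2 pairs with the chlorine-bearing C4, and N6 pairs with the hydrogen-bearing C1. Two bonds form, C2-C4 and N6-C1, in the same step. C2-N9 drops to a single bond, and C4-C1 drops to a double bond. N9-N6 is drawn as a double bond on both sides of the arrow. The bonds of the methyl group, the acetyl group and the chlorine are drawn unchanged, and the two formal charges are absent from the drawn product.

The product `CC(=O)[C@:2]1(C)[N:9]=[N:6][CH:1]=[C:4]1Cl` holds one new ring of five atoms, with C4 and C1 as its two alkene carbons. Its C2 now bears four different partners, namely methyl, acetyl, N9 and C4, and it is drawn with a defined configuration.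

In this class two molecules meet at the saddle point; level, geometries and harmonic frequencies: B3LYP-D3(BJ)/def2-SVP, gas phase; both barriers count from the separated molecules. Added here is the change in zero-point energy, the energy that a molecule's vibrations keep even at absolute zero. This reaction's barrier: 12.8 kcal/mol in electronic energy, 13.5 kcal/mol with zero-point energy; the correction is +0.7 kcal/mol. Over 227 counted reactions of the class: a median of +0.8 kcal/mol, +0.5 kcal/mol to +1.2 kcal/mol for four in five. For a further reaction of the class: its electronic barrier plus 0.8 kcal/mol, margin 0.4 kcal/mol: enough in at least four of five counted reactions. For this reaction the sum is 13.6 kcal/mol, the computed barrier 13.5 kcal/mol: a gap of 0.1 kcal/mol, inside the margin.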